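The forecaster could see the two drawn structures, the list of bonds that change, the method and the medium; it could see no energy, no length and no charge from the calculation. The reactant `CCO[C:4]1(C)[O:1][NH:3]1` holds a ring of three atoms, C4, O1 and N3. C4 also carries a methyl group and an ethoxy group, and N3 carries a hydrogen. In the product `CC/[O+]=[C:4](/C)[NH:3][O-:1]` the ring is open. C4-O1 breaks, O1 stays on N3 with a formal negative charge, and the ethoxy oxygen is drawn with a double bond to C4 and a formal positive charge. No second molecule takes part.

The forecaster reasoned that the opening of the small ring would release energy and that the ethoxy oxygen and the ring nitrogen would both feed electrons to C4. It expected these two effects to hold the barrier below that of a comparable cleavage in an open chain. Against this, the forecaster thought that separating charge with nothing around to stabilise the negative oxygen would be costly. The product should therefore lie above the reactant, and the transition state should look like the product. From that the forecaster inferred that the breaking bond would be strongly stretched at the top of the path, with the charge separation largely developed there.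

The geometry comes first. The calculation gives C4-O1 at 1.39 Å at the reactant end of the path and, at the saddle point, C4-O1 at 2.03 Å at the transition state. The motion across the saddle point belongs to a single imaginary frequency of 519i cm-1, and along the path the bonds change in one stage. How the electrons are distributed needs a convention: the bond orders are of Wiberg's kind, in the IAO basis and the charges are IAO charges, at B3LYP-D3(BJ)/def2-SVP. On that scale the calculation gives C4-O1 with a bond order of 0.32 at the transition state and C4-N3 with a bond order of 1.30. As a measure of progress, C4-O1 has covered 99% of the way to its product bond order. The charge on the departing oxygen is the next question. The calculation finds a charge of -0.35 e on O1 at the reactant end of the path and then a charge of -0.60 e on O1 at the transition state. For the carbon it leaves, the calculation finds a charge of 0.49 e on C4 at the reactant end of the path and a charge of 0.46 e on C4 at the transition state.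

The energies also need a convention: barriers are counted from the minimum at the reactant end of the path; unless something else is named they are given in electronic energy, in the gas phase, at ωB97M-V/def2-TZVP//B3LYP-D3(BJ)/def2-SVP. For the climb to the saddle point the calculation gives a barrier of 35.2 kcal/mol in electronic energy above the minimum at the reactant end of the path at ωB97M-V/def2-TZVP//B3LYP-D3(BJ)/def2-SVP in the gas phase. For the whole step it gives a reaction energy of 3.6 kcal/mol in electronic energy between the minima at the two ends of the path at ωB97M-V/def2-TZVP//B3LYP-D3(BJ)/def2-SVP in the gas phase.

The guesses can now be taken one at a time. On the height of the climb, the blind forecast of 22.0 kcal/mol for the barrier in electronic energy above the minimum at the reactant end of the path at ωB97M-V/def2-TZVP//B3LYP-D3(BJ)/def2-SVP in the gas phase came out 13.2 kcal/mol too low. On the length of the breaking bond, the blind forecast of 1.98 Å for C4-O1 at the transition state came out 0.05 Å too short, which counts as a hit. On where the saddle point lies along the path, the blind forecast that the transition state would be late holds: this is a late transition state.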